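`O=[C:2]=[C:1](F)F.[CH:3]#[CH:6]`

Two fluorine atoms sit on C1, an oxygen sits on its neighbour C2, and C3 and C6 each carry a single hydrogen: `O=[C:2]=[C:1](F)F.[CH:3]#[CH:6]>>O=[C:2]1[C:1](F)(F)[CH:6]=[CH:3]1`. The step drawn here, read from left to right, is a [2+2] cycloaddition of a ketene with an alkyne to a cyclobutenone. The left-hand partner, `O=[C:2]=[C:1](F)F`, is difluoroketene. Its atoms are linked in a chain: the oxygen is double-bonded to C2, and C2 is double-bonded to C1. C2 carries two double bonds and has neither hydrogen nor fluorine on it. C1 carries the two fluorine atoms and has no hydrogen. The right-hand partner, `[CH:3]#[CH:6]`, is acetylene: C3 and C6 are joined by a triple bond, and each of them bears one hydrogen. As drawn, these two carbons are alike, so the labels alone tell them apart. The two reacting carbons of the other partner differ: one bears the halogens, the other the oxygen. Two bonds form between the partners. C1-C6 is one new bond, and it joins the fluorine-bearing carbon to one end of the triple bond. C2-C3 is the other new bond, and it joins the carbon that bears the oxygen to the other end. Inside the partners, C1-C2 drops to a single bond and C3-C6 drops to a double bond. The carbon-oxygen double bond at C2 stays as drawn on both sides, and the fluorine atoms and both hydrogens stay on the carbons that held them. Nothing leaves: every atom of the two partners ends up in one molecule, `O=[C:2]1[CH:3]=[CH:6][C:1]1(F)F`. What is new in it is a four-membered ring of C1, C2, C3 and C6. C1 is now a saturated ring carbon, C2 is a ring carbonyl carbon, and C3 and C6 share the ring's double bond.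

Electronic energies in the gas phase, barriers from the separated molecules; both levels on geometries from B3LYP-D3(BJ)/def2-SVP. At M06-2X/def2-TZVP this step's barrier is 10.7 kcal/mol, at ωB97M-V/def2-TZVP 11.1 kcal/mol: a move by +0.4 kcal/mol. Among the 33 steps of its class computed alike the median move is -0.8 kcal/mol; between -1.4 kcal/mol and +0.3 kcal/mol lie eight of ten: this step lies over the upper end of that span. In eight of ten or more of these steps the class's median, added to the barrier at M06-2X/def2-TZVP, gave the barrier at ωB97M-V/def2-TZVP to within 1.1 kcal/mol: on a next step of the class computed alike allow for that much. This step's own sum, 9.9 kcal/mol, misses its barrier at ωB97M-V/def2-TZVP by 1.2 kcal/mol: more than the allowance; taken as it is, the barrier at M06-2X/def2-TZVP misses that at ωB97M-V/def2-TZVP by 0.4 kcal/mol; this step is one of the 33 steps counted.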